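`CC(=O)[CH:1]=[N+:6]=[N-:5].CC/[CH:8]=[N:9]/C`

Student: My notes give several barriers for this one saddle point, so which of them is the barrier?

Tutor: Two bonds have to be made, C1-C8 and N5-N9, in `CC(=O)[CH:1]=[N+:6]=[N-:5].CC/[CH:8]=[N:9]/C>>CC[C@H:8]1[C@@H:1](C(C)=O)[N:6]=[N:5][N:9]1C`. C1-N6 drops to a single bond, and C8-N9 drops to a single bond. As drawn, from left to right, this step is a 1,3-dipolar cycloaddition of a diazo compound to an imine. At the transition state the reacting atoms form a ring of five atoms, s-trans at the carbonyl group on C1.

Each number below belongs to that one saddle point. How high does it stand? Which kind of energy goes into the count, and where does the count start? Here the level is ωB97M-V/def2-TZVP//B3LYP-D3(BJ)/def2-SVP in the gas phase, energies are told in electronic energy and a barrier is measured from the separated molecules, save where something else is named. On that footing the calculation finds a barrier that comes to 24.3 kcal/mol above the separated molecules, in electronic energy at ωB97M-V/def2-TZVP//B3LYP-D3(BJ)/def2-SVP in the gas phase.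

That is the bare electronic energy, and now we can go from kind to kind. The first stop is a barrier that comes to 25.7 kcal/mol above the separated molecules, in electronic energy with zero-point energy at ωB97M-V/def2-TZVP//B3LYP-D3(BJ)/def2-SVP in the gas phase. Next comes a barrier that comes to 25.0 kcal/mol above the separated molecules, in enthalpy at ωB97M-V/def2-TZVP//B3LYP-D3(BJ)/def2-SVP in the gas phase. The third stop is a barrier that comes to 38.6 kcal/mol above the separated molecules, in free energy (harmonic, 1 atm) at ωB97M-V/def2-TZVP//B3LYP-D3(BJ)/def2-SVP in the gas phase.

The treatment of low modes after Grimme gives each vibration an entropy between that of a harmonic oscillator and that of a free rotor, the softer the vibration the closer to the rotor, while zero-point energy and enthalpy stay harmonic. That treatment leads to a barrier that comes to 39.2 kcal/mol above the separated molecules, in free energy (low modes after Grimme, 1 atm) at ωB97M-V/def2-TZVP//B3LYP-D3(BJ)/def2-SVP in the gas phase. Changing the standard state as well brings us to a barrier that comes to 37.3 kcal/mol above the separated molecules, in free energy (low modes after Grimme, 1 M) at ωB97M-V/def2-TZVP//B3LYP-D3(BJ)/def2-SVP in the gas phase. With harmonic modes, the same change of standard state gives a barrier that comes to 36.7 kcal/mol above the separated molecules, in free energy (harmonic, 1 M) at ωB97M-V/def2-TZVP//B3LYP-D3(BJ)/def2-SVP in the gas phase.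

Every barrier so far starts at the separated molecules. Where else can the count start? The two partners also form a complex, the minimum at the reactant end of the path. That minimum gives the same saddle point a barrier that comes to 29.4 kcal/mol above the complex of the two partners, in electronic energy at ωB97M-V/def2-TZVP//B3LYP-D3(BJ)/def2-SVP in the gas phase. From that same start the saddle point also has a barrier that comes to 31.4 kcal/mol above the complex of the two partners, in free energy (low modes after Grimme, 1 M) at ωB97M-V/def2-TZVP//B3LYP-D3(BJ)/def2-SVP in the gas phase. Counted from the complex of the two partners the barrier in electronic energy at B3LYP-D3(BJ)/def2-SVP in the gas phase is 7.3 kcal/mol higher than counted from the separated molecules. One caution: in a basis of this size each partner borrows the other's basis functions once the two are close, which lowers the complex and the transition state by a few kcal/mol against the separated molecules (basis-set superposition).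

Where does the step lead? C1, N6, N5, N9 and C8 now stand in a ring of five atoms. The step ends with a -14.6 kcal/mol reaction energy between the minima at the two ends of the path, in electronic energy at ωB97M-V/def2-TZVP//B3LYP-D3(BJ)/def2-SVP in the gas phase. The path also shows a -9.1 kcal/mol reaction energy between the minima at the two ends of the path, in electronic energy at B3LYP-D3(BJ)/def2-SVP in the gas phase.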